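`C[C:2](C[C@@H]1CC(=O)N(c2ccccc2)C1=O)=[O:3].[RuH2:6]<-1<-2(<-[C-]#[O+])<-[NH:4](CC[P]2(C)C)CC[P]1(C)C`

Start with the groups next to the metal, on the ruthenium labelled Ru6: `C[C:2](C[C@@H]1CC(=O)N(c2ccccc2)C1=O)=[O:3].[RuH2:6]<-1<-2(<-[C-]#[O+])<-[NH:4](CC[P]2(C)C)CC[P]1(C)C>>C[C@H:2](C[C@@H]1CC(=O)N(c2ccccc2)C1=O)[O-:3].[RuH+:6]<-1<-2(<-[P](C)(CC[NH:4]1CC[P]2(C)C)C)<-[C-]#[O+]`. At the start Ru6 bears carbon monoxide and an amine pincer with two dimethylphosphino arms. Arrows in the drawing mark ligands that give both electrons of the bond. The origin of both geometries and energies is the neural network potential OrbMol v2. Two hydrogens also sit directly on Ru6, and H6 is the one to follow, while the other stays on the metal in both halves of the drawing. In the pincer, N4 carries H4, and a two-carbon bridge runs from N4 to each phosphorus atom.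

Now turn to the partner, a ketone. Its carbonyl carbon C2 bears O3, a methyl group and a methylene that leads to a five-membered imide ring with a phenyl group on nitrogen. At the start the two molecules lie together as a single complex. The change drawn is a hydride transfer from ruthenium to a carbonyl carbon, which gives an ion pair. In the end drawing C2 carries four different groups, O3 bears a negative charge and Ru6 a positive one.

Which atoms move? In the drawing C2-H6 forms, and Ru6-H6 breaks. What does the drawing leave open about H6? The drawing leaves it out, but at the end H6 is still held by Ru6 as well. And where does O3 finish? The step ends at an ion pair, in which O3 is held by H4 on N4. What can you say of the shape at the two ends? No bond lengths are given for the start and the end, as too few were checked.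

So climb to the top. How is H6 shared there? Ru6-H6 is 1.76 Å at the top, and at the top C2-H6 is 1.61 Å. The angle Ru6-H6-C2 is 143° at the top. What has become of the carbonyl? O3-C2 reads 1.25 Å at the top, and at the top O3···H4 reads 1.80 Å. What about the amine hydrogen? At the top N4-H4 stands at 1.04 Å, and the angle N4-H4-O3 is 158° at the top. At the top Ru6-N4 stands at 2.18 Å.

OrbMol v2 imitates ωB97M-V/def2-TZVPD; a small network trained at that level on similar steps corrected the electronic energies. How much does the climb cost you? Barriers are counted from the starting form, as gas-phase electronic energy. The path crosses a saddle point 8.0 kcal/mol above the start. One arrangement and conformer of the partners was followed, and a lower one may exist. And the finish? The end lies 5.3 kcal/mol above the start, and you pay 2.7 kcal/mol for the reverse step. One barrier of the step, forward or back, lies near the method's error. Zero-point energy is missing from the electronic energies, and a hydrogen moves in this step.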